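Start with the ring of atoms in which the bonds change, and read it from the reaction as drawn: `C1CC1[C@@H:7]1[O:1][CH2:3][CH2:6]1>>C1CC1[CH:7]=[O:1].[CH2:3]=[CH2:6]`. The steps of one class all share one pattern of changing bonds between the same elements; in this step a carbon-carbon bond breaks, a carbon-oxygen bond breaks, a carbon-carbon single bond becomes a double bond and a carbon-oxygen single bond becomes a double bond; the members are steps that start from one molecule, taken from two public data sets and computed anew. Membership goes by the changing bonds and by which of them share an atom, not by what else the molecule bears; the largest member has 9 non-hydrogen atoms.

What is the reactant? You are looking at an oxetane, a saturated ring of four atoms, one oxygen and three carbons, drawn as O1, C3, C6 and C7. Which atom carries the substituent? C7 does: it is bonded to O1 and C6 in the ring, and it bears a cyclopropyl group and one hydrogen. C3 and C6 are methylene carbons with two hydrogens each; C3 is bonded to O1, and C6 links C3 to C7. Now, which bonds change? You take the two opposite ring bonds: C7-C6 breaks and C3-O1 breaks. C6-C3 rises to a double bond, and C7-O1 rises to a double bond. At the saddle point the reacting atoms form a ring of four atoms. What do you get? Two molecules from one: ethene, made of C3 and C6, and cyclopropanecarbaldehyde, in which C7 is a carbonyl carbon double-bonded to O1.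

B3LYP-D3(BJ)/def2-SVP, gas phase, for energies, geometries and harmonic frequencies alike; in this class one molecule passes through the saddle point, and both barriers count from the minimum at the reactant end of the path. A barrier with zero-point energy is the electronic barrier plus the change in the energy that vibrations retain at absolute zero. With zero-point energy the barrier of this step reads 57.7 kcal/mol, in electronic energy 61.3 kcal/mol: they differ by the correction, -3.6 kcal/mol. 90 steps counted for the class: a median correction of -3.1 kcal/mol, four in five between -4.0 kcal/mol and -2.4 kcal/mol; this step's correction lies inside that range. For a further step of the class: its electronic barrier less 3.1 kcal/mol, margin 0.9 kcal/mol: enough in at least four of five counted steps. On this step the rule predicts 58.2 kcal/mol, the calculation finds 57.7 kcal/mol, 0.5 kcal/mol away, inside the margin.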